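`C[C:4]#[N+:2][O-:9].COC[C:8](C)=[S:5]`

A methyl group on C4, and a methyl group plus a methoxymethyl group on C8: that is what sits at the two reacting carbons in `C[C:4]#[N+:2][O-:9].COC[C:8](C)=[S:5]>>COC[C@:8]1(C)[O:9][N:2]=[C:4](C)[S:5]1`. As drawn, from left to right, this step is a 1,3-dipolar cycloaddition of a nitrile oxide to a thiocarbonyl group. On the left stand two molecules. The nitrile oxide `C[C:4]#[N+:2][O-:9]` runs from its methyl group through C4, triple-bonded to N2, on to O9; N2 carries a formal plus charge and O9 a formal minus charge. Its partner `COC[C:8](C)=[S:5]` has S5 double-bonded to C8, and the methoxymethyl group on that carbon holds an ether oxygen. On the right stands one molecule, `COC[C@:8]1(C)[O:9][N:2]=[C:4](C)[S:5]1`, an uncharged five-membered ring made up of C8, O9, N2, C4 and S5. Two bonds are new in it: C4-S5 joins the nitrile oxide carbon to the sulfur, and O9-C8 joins the nitrile oxide oxygen to the thiocarbonyl carbon. No pair of atoms comes apart in the drawing. C4-N2 is drawn as a double bond in the ring, and S5-C8 drops to a single bond. C8 now bears four different groups, namely O9, S5, the methyl group and the methoxymethyl group, and the product is drawn with one definite configuration at that carbon. Only the level of the energy changes: the geometries are those of B3LYP-D3(BJ)/def2-SVP; the energies are electronic, in the gas phase; each reaction energy is taken between the separate, relaxed molecules of the two sides. This step's reaction energy is -45.1 kcal/mol at M06-2X/def2-TZVP and -48.5 kcal/mol at ωB97M-V/def2-TZVP: a shift of -3.4 kcal/mol. Within the class, over 71 counted steps, the shift has its median at -3.2 kcal/mol; -4.5 kcal/mol to -2.2 kcal/mol holds eight of ten; among those counted, this step lies inside that span. Given a further step of the class, take 3.2 kcal/mol off its reaction energy at M06-2X/def2-TZVP to estimate the one at ωB97M-V/def2-TZVP, give or take 1.3 kcal/mol (how far the span above reaches from its median); the margin tells how well the one level can stand in for the other in this class, not how accurate either is. On this step: -45.1 kcal/mol less 3.2 kcal/mol gives -48.3 kcal/mol; the value computed at ωB97M-V/def2-TZVP is -48.5 kcal/mol; the difference, 0.2 kcal/mol, is inside the margin.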